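`c1coc(/[CH:2]=[CH:9]/[CH2:4][N:7]=[N+:3]=[N-:5])c1`

Study notes, allylic azide step. Reading the drawing: a furan ring sits directly on C2, C2 is double-bonded to C9, and C9 carries the methylene carbon C4. C4 holds the azide through N7, and N5 is the terminal nitrogen of that azide. The whole step as drawn: `c1coc(/[CH:2]=[CH:9]/[CH2:4][N:7]=[N+:3]=[N-:5])c1>>c1coc([C@@H:2]([N:5]=[N+:3]=[N-:7])[CH:9]=[CH2:4])c1`

The step drawn here, read from left to right, is a [3,3]-sigmatropic shift of an allylic azide (Winstein rearrangement).

N5-C2 forms and N7-C4 breaks in the same step. C4-C9 rises to a double bond and C9-C2 drops to a single bond. In the product, C2 holds the furan ring, N5, a hydrogen and C9, and C4 is now the methylene end of the alkene.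

So what does the saddle point look like? How long are the two bonds in play there? The optimised structure has lengths of 2.17 Å for N5-C2 and 2.32 Å for N7-C4 at the transition state, and it comes with a single imaginary frequency of 240i cm-1.

Charges are IAO charges and bond orders are Wiberg bond orders in the IAO basis. With that settled, how far has each bond come? N5-C2 stands at 35% of its change in bond order at the transition state, and N7-C4 stands at 75% of its change in bond order. Along the path N5-C2 lags behind N7-C4. Inside the azide, both nitrogen-nitrogen bonds are drawn double on each side, and the saddle point has a bond order of 1.87 for N5-N3 at the transition state and a bond order of 1.96 for N3-N7.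

Where does this point lie between the two ends, and is there any intermediate stop on the way? For the location, the transition state is central, and for the route, the path has a single stage.

Which way does charge move between the two atoms joining up? The nitrogen end carries -0.19 e on N5 at the reactant end of the path, then -0.34 e on N5 at the transition state. The carbon end carries -0.15 e on C2 at the reactant end of the path, then -0.05 e on C2 at the transition state.

Now the energy: how high is the climb, and where does the step end? The level is B3LYP-D3(BJ)/def2-SVP in the gas phase and the energies are given in electronic energy, unless something else is named; a barrier is counted from the reactant at its lowest located minimum. The climb comes out as a 25.2 kcal/mol barrier in electronic energy above the reactant at its lowest located minimum at B3LYP-D3(BJ)/def2-SVP in the gas phase. The step closes with an 8.0 kcal/mol reaction energy in electronic energy between the separate, relaxed molecules of the two sides at B3LYP-D3(BJ)/def2-SVP in the gas phase.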